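`CCO[C@@]1(C)C[C@:9]2(C)[N:7]=[N:8][C@H:4]1[N:3]=[N:6]2`

Look at what sits at the two bridgehead carbons: C9 bears a methyl group, C4 bears a hydrogen, and the ring carbon next to C4 bears an ethoxy group and a methyl group: `CCO[C@@]1(C)C[C@:9]2(C)[N:7]=[N:8][C@H:4]1[N:3]=[N:6]2>>CCO[C@@]1(C)C[C:9](C)=[N:7][N:8]=[CH:4]1.[N:3]#[N:6]`. The step drawn here, read from left to right, is a retro-Diels-Alder loss of dinitrogen from the bridged adduct of an azine and an alkene or allene. What is the molecule on the left, `CCO[C@@]1(C)C[C@:9]2(C)[N:7]=[N:8][C@H:4]1[N:3]=[N:6]2`? It is a bridged molecule in which three bridges of two atoms each run between C4 and C9. The first bridge is the pair N7 and N8, drawn with a double bond between them. The second is the pair N3 and N6, also drawn with a double bond. The third is a methylene group and the carbon with the ethoxy group. And on the right? You find two molecules: the six-membered ring `CCO[C@]1(C)[CH:4]=[N:8][N:7]=[C:9](C)C1`, with four carbons and two nitrogens, and dinitrogen, `[N:3]#[N:6]`. Which bonds are gone? C9-N6 breaks, and N3-C4 breaks. Which bonds are new? No bond joins two atoms that stand apart on the left. C9-N7 rises to a double bond, C4-N8 rises to a double bond, and N8-N7 drops to a single bond. N6-N3, drawn double on the left, is the triple bond of dinitrogen on the right. C9 and C4 are drawn as stereocentres on the left, and on the right each is a doubly bonded ring carbon with no stereo mark. What about charges? Every atom on both sides is drawn with no formal charge. The two reaction energies told here are taken between the separate, relaxed molecules of the two sides, as the product side's energy less the reactant side's; energies, geometries and harmonic frequencies alike come from B3LYP-D3(BJ)/def2-SVP, gas phase; the class is one in which one molecule becomes two; free energies are for ideal gases at 298.15 K, each species at 1 atm. This step's reaction energy: -31.8 kcal/mol in electronic energy, -47.5 kcal/mol in free energy; the correction is -15.7 kcal/mol. -13.4 kcal/mol is the entropy term by itself: splitting one molecule into two trades vibration for translation and rotation; beside the entropy term stands -2.3 kcal/mol of zero-point energy and thermal enthalpy. For the 8,144 computed steps of whatever class in which one molecule becomes two, the largest with 24 non-hydrogen atoms, the corrections have their median at -15.1 kcal/mol; -17.1 kcal/mol to -13.3 kcal/mol holds four in five; for a step whose class is not counted, that gives: electronic reaction energy less 15.1 kcal/mol, margin 2.0 kcal/mol. The margin is too narrow for some kinds of splitting, though, which take off about 18 kcal/mol. Counting this class alone, 538 steps give a median correction of -15.3 kcal/mol, four in five between -15.8 kcal/mol and -14.9 kcal/mol; the step told here stands inside that range. To estimate the reaction energy in free energy of a further step of this class, take 15.3 kcal/mol off its electronic reaction energy and allow 0.5 kcal/mol, that range's farthest reach from its median; the margins told here describe the correction's spread, not the reaction energy's accuracy. For this step the count of molecules alone leads to -46.9 kcal/mol, the calculation to -47.5 kcal/mol: a gap of 0.6 kcal/mol, inside the count's margin of 2.0 kcal/mol. The class's rule on this step: -31.8 kcal/mol less 15.3 kcal/mol gives -47.1 kcal/mol, 0.4 kcal/mol from the computed -47.5 kcal/mol, inside the class's margin of 0.5 kcal/mol; here the class's rule comes nearer.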